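Which bonds change in the step `FC(F)[C:9](=[CH2:4])[N-:5][N+:7]#[C:8]c1ccccc1>>FC(F)[C:9]1=[N:5][N:7]=[C:8](c2ccccc2)[CH2:4]1`, and what barrier does the calculation give for it? The reactant `[CH2:4]=[C:9]([N-:5][N+:7]#[C:8]c1ccccc1)C(F)F` carries a phenyl ring on C8 and a difluoromethyl group on C9. As drawn, from left to right, this step is a 1,5-electrocyclisation of an N-vinyl nitrile imine.

The atoms C4, C9, N5, N7 and C8 form an open chain, in that order. At one end stands C4, a methylene end with two hydrogens, double-bonded to C9. C9 holds three partners: C4, N5 and the carbon of the difluoromethyl group, which bears one hydrogen and two fluorines. N5 has a formal negative charge, carries no hydrogen and is singly bonded to both C9 and N7. N7 has a formal positive charge and bears no group of its own. It is triple-bonded to C8, the other end of the chain, and C8 has the phenyl ring as its other partner. The two formal charges cancel, so the reactant is neutral overall.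

The two ends of the chain are C4 and C8, and C8-C4 is the one new bond, so a ring closes. N5-C9 rises to a double bond. C8-N7 drops to a double bond. C9-C4 drops to a single bond. None of the drawn bonds breaks, and no hydrogen changes its atom.

The product `FC(F)C1=NN=C(c2ccccc2)C1` is a neutral five-membered ring with two adjacent nitrogen atoms, and its methylene carbon lies between the two ring carbons that carry the phenyl ring and the difluoromethyl group.

Geometries from B3LYP-D3(BJ)/def2-SVP; on them electronic energies in the gas phase, barriers from the reactant at its lowest located minimum. From B3LYP-D3(BJ)/def2-SVP to B3LYP-D3(BJ)/def2-TZVP this step's barrier goes from 18.2 kcal/mol to 16.5 kcal/mol: by -1.7 kcal/mol. Eight of ten of the 99 steps of its class computed alike show a move between -1.5 kcal/mol and -0.8 kcal/mol, with a median of -1.2 kcal/mol: this step lies under the lower end of that span. Add the class's median to a barrier at B3LYP-D3(BJ)/def2-SVP: in eight of ten or more of these steps the sum lay within 0.4 kcal/mol of the barrier at B3LYP-D3(BJ)/def2-TZVP; on a next step of the class allow for as much. On this step itself 18.2 kcal/mol with the median added gives 17.0 kcal/mol, 0.5 kcal/mol from the 16.5 kcal/mol at B3LYP-D3(BJ)/def2-TZVP: outside that allowance; without the median added the miss is 1.7 kcal/mol; this step is itself among the 99 steps counted.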